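Which bonds have to be made, and which ones change? I read them off the drawing: `CC[c:4]1o[cH:5][cH:9][cH:1]1.Fc1cccc([CH:7]=[O:6])c1>>CC[C@:4]12O[C@H:5]([CH:9]=[CH:1]1)[O:6][C@@H:7]2c1cccc(F)c1`. C4-C7 forms and C5-O6 forms. C7-O6 drops to a single bond. C4-C1 drops to a single bond, C9-C5 drops to a single bond, and C1-C9 rises to a double bond.

Now I place the atoms. C4 carries the ethyl group and is bonded to the ring oxygen. C5 is the other carbon on that oxygen, and it carries a hydrogen. C7 is the aldehyde carbon, bonded to the fluorinated benzene ring, and O6 is its oxygen. So C4 ends up bonded to C7, C5 ends up bonded to O6, and the old ring oxygen becomes a bridge between C4 and C5.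

The step drawn here, read from left to right, is a hetero-Diels-Alder reaction of a diene with a heterodienophile.

At the saddle point the reacting atoms form a ring of six atoms, and the shape is endo. I take that saddle point and the minima on both sides as optimised at B3LYP-D3(BJ)/def2-SVP. Every other level here is a single point on those geometries.

My questions are plain. How high is the barrier? How far does the number differ when I keep the geometries and change the level? What is the energy of the reaction itself? I fix the convention now. Unless something else is named, an energy here is an electronic energy at B3LYP-D3(BJ)/def2-SVP in the gas phase and a barrier is counted from the separated molecules.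

Shifts come first. I keep the functional and change the basis set. Set against B3LYP-D3(BJ)/def2-SVP, B3LYP-D3(BJ)/def2-TZVP//B3LYP-D3(BJ)/def2-SVP raises the barrier, counted from the separated molecules, by 3.6 kcal/mol; both barriers are in electronic energy in the gas phase. Now I change the functional and the basis set at once. Set against B3LYP-D3(BJ)/def2-SVP, M06-2X/6-31G(d)//B3LYP-D3(BJ)/def2-SVP lowers the barrier, counted from the separated molecules, by 1.6 kcal/mol; both barriers are in electronic energy in the gas phase.

Next I want the barriers themselves, in the same order, with the geometry's own level at the head. On the geometries optimised at B3LYP-D3(BJ)/def2-SVP, the saddle point's and those of the minima on both sides, the barrier in electronic energy above the separated molecules in the gas phase comes to 22.7 kcal/mol at B3LYP-D3(BJ)/def2-SVP, 26.3 kcal/mol at B3LYP-D3(BJ)/def2-TZVP and 21.1 kcal/mol at M06-2X/6-31G(d).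

One question is still open: the energy of the whole step, product against the two reactants. I start with the geometry's own level, where the step has a reaction energy that comes to 7.5 kcal/mol between the separate, relaxed molecules of the two sides, in electronic energy at B3LYP-D3(BJ)/def2-SVP in the gas phase. At the next level I write down a reaction energy that comes to 12.0 kcal/mol between the separate, relaxed molecules of the two sides, in electronic energy at B3LYP-D3(BJ)/def2-TZVP//B3LYP-D3(BJ)/def2-SVP in the gas phase. At the third level I write down a reaction energy that comes to -0.1 kcal/mol between the separate, relaxed molecules of the two sides, in electronic energy at M06-2X/6-31G(d)//B3LYP-D3(BJ)/def2-SVP in the gas phase. Outside that comparison, ωB97M-V/def2-TZVP, which benchmarks usually find more accurate, gives this step a reaction energy of +2.0 kcal/mol on the same geometries.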